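The forecaster thought first of polarity on seeing `C[CH:8]=[N+:6]=[N-:3].CC(C)[C:2]1=[CH:5]CCC1>>CC(C)[C@@:2]12CCC[C@@H:5]1[C@@H:8](C)[N:6]=[N:3]2`.

The step drawn here, read from left to right, is a 1,3-dipolar cycloaddition of a diazo compound to an alkene.

In the labels used throughout, partner A is `C[CH:8]=[N+:6]=[N-:3]`, which bears N3, N6 and C8, and partner B is `CC(C)[C:2]1=[CH:5]CCC1`, which bears C2 and C5. The drawing fixes the connectivity of the step and leaves its energetics open. C8 carries a methyl group and one hydrogen, and N3 is the terminal atom of the chain C8, N6, N3. In the other molecule, C2 and C5 are joined by the double bond of the five-membered carbocycle. C2 carries the isopropyl group, and C5 carries one hydrogen. Two bonds form, C8-C5 and N3-C2. C5-C2 drops to a single bond, and so does C8-N6. The product is a bicycle in which the carbocycle shares C2 and C5 with a new five-membered ring holding N3, N6 and C8. C2 ends with no hydrogen on it.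

From these structures a forecast can be built without any computation. The forecaster reasoned that C8 was the nucleophilic end of the dipole. It thought that the methyl group enriched this carbon further. C8 should attack C5, which the forecaster judged the more electrophilic alkene carbon, probably mistakenly, since alkyl groups usually make the less substituted carbon the more nucleophilic one. N3 should then close onto C2. The forecaster reasoned that C2 would become a quaternary carbon beside a branched group and a ring. The forecaster judged that C8-C5 would be considerably advanced at the transition state, while N3-C2 would still be long. It guessed one length for each of these two bonds.

The barrier was approached in the same way. The forecaster expected a mediocre orbital match because the alkene was electron-rich and trisubstituted. The forecaster assumed that the new quaternary centre at C2 would add cost. The methyl group on C8 should help a little by raising the nucleophilicity of partner A. The forecaster inferred a single electronic barrier from these items. It also expected a strongly exothermic step, with two strong sigma bonds forming. The forecaster concluded that the transition state should sit early, with both forming bonds still long relative to their final lengths.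

The calculation can now be taken item by item. The path runs in one stage, through a saddle point with a single imaginary frequency of 451i cm-1. For the carbon-carbon contact, the optimised structure has C8-C5 measuring 2.25 Å at the transition state, and the forecast of 2.20 Å for C8-C5 was 0.05 Å too short, which counts as a hit. The nitrogen-carbon contact in that structure shows N3-C2 measuring 2.36 Å. The forecast of 2.55 Å for N3-C2 was 0.19 Å too long. As for the imaginary mode itself, of the stretching of the two forming bonds in the imaginary mode, C8-C5 makes up 64%, and of the stretching of the two forming bonds in the imaginary mode, N3-C2 makes up 36%. In the finished ring the same two bonds appear as C8-C5 measuring 1.54 Å at the product end of the path and N3-C2 measuring 1.50 Å.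

The frontier orbitals of the separate partners are the next thing to examine. The calculation places the HOMO of partner B at -6.3 eV at B3LYP-D3(BJ)/def2-SVP and the LUMO of partner A at -1.2 eV at B3LYP-D3(BJ)/def2-SVP. Set against each other, the gap from the HOMO of partner A to the LUMO of partner B at B3LYP-D3(BJ)/def2-SVP, 6.4 eV, is larger than the gap from the HOMO of partner B to the LUMO of partner A at B3LYP-D3(BJ)/def2-SVP, 5.1 eV.

On the energy of the step, the level is ωB97M-V/def2-TZVP//B3LYP-D3(BJ)/def2-SVP in the gas phase, the energies are given in electronic energy and a barrier is counted from the separated molecules, unless something else is named. The climb to the saddle point comes out as a 15.5 kcal/mol barrier at ωB97M-V/def2-TZVP//B3LYP-D3(BJ)/def2-SVP in the gas phase, in electronic energy, above the separated molecules. The blind forecast of 19.0 kcal/mol for the barrier in electronic energy above the separated molecules at ωB97M-V/def2-TZVP//B3LYP-D3(BJ)/def2-SVP in the gas phase was 3.5 kcal/mol too high. Across the whole step the computed value is a -44.3 kcal/mol reaction energy at ωB97M-V/def2-TZVP//B3LYP-D3(BJ)/def2-SVP in the gas phase, in electronic energy, between the separate, relaxed molecules of the two sides.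

There remains the question of where on the path the saddle point lies, and this calls for a measure of bonding: the bond orders are of Wiberg's kind, in the IAO basis and the charges are IAO charges, at B3LYP-D3(BJ)/def2-SVP. The two new bonds stand there as C8-C5 with a bond order of 0.33 at the transition state and N3-C2 with a bond order of 0.26. The bonds of the dipole and the alkene appear as C8-N6 with a bond order of 1.29, C5-C2 with a bond order of 1.55 and N6-N3 with a bond order of 2.26. Between the partners, partner A has given up 0.05 e of charge at the transition state, and partner B has taken up 0.05 e of charge at the transition state. Expressed as progress, C8-C5 has made 33% of its change in bond order at the transition state, and N3-C2 has made 27% of its change in bond order. The pair has a synchronicity of 0.89 at the transition state. Over both, the two forming bonds have made 30% of their change in bond order on average at the transition state. The blind forecast that the transition state would be early holds: the transition state is early.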